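The step `CC(C)/[CH:3]=[S+:6]/[O-:7].C/[CH:2]=[CH:8]\C(F)(F)F>>CC(C)[C@H:3]1[S:6][O:7][C@@H:8](C(F)(F)F)[C@H:2]1C` carries one carbon group at each reacting carbon: an isopropyl group on C3, a methyl group on C2 and a trifluoromethyl group on C8. As drawn, from left to right, this step is a 1,3-dipolar cycloaddition of a sulfine (a thiocarbonyl oxide) to an alkene. In the sulfine `CC(C)/[CH:3]=[S+:6]/[O-:7]`, C3 bears the isopropyl group and one hydrogen and is double-bonded to S6, which carries the positive formal charge; O7, bound to S6 alone, carries the negative one. S6 and O7 bear no further group. As drawn, O7 and the isopropyl group stand on opposite sides of the C3-S6 double bond. In the alkene `C/[CH:2]=[CH:8]\C(F)(F)F`, C2 and C8 each bear one hydrogen beside their group, and the methyl group and the trifluoromethyl group stand on the same side of the C2-C8 double bond. The three fluorine atoms sit on the carbon next to C8, and the branching carbon of the isopropyl group, which holds two methyl groups, is the carbon next to C3.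

The three-atom unit C3, S6, O7 of the sulfine adds across the two-atom unit C2, C8 of the alkene. Two bonds form in this step. C3-C2 joins the carbon of the sulfine to the methyl-bearing carbon of the alkene, and O7-C8 joins the oxygen of the sulfine to the carbon that bears the trifluoromethyl group. C3-S6 drops to a single bond, and C2-C8 drops to a single bond. S6-O7 is drawn as a single bond on both sides of the arrow. The product `CC(C)[C@H:3]1[S:6][O:7][C@@H:8](C(F)(F)F)[C@H:2]1C` is drawn neutral, with the formal charges on S6 and O7 gone. It is a saturated ring of five atoms, in the order C3, S6, O7, C8, C2, closing from C2 back to C3. S6 ends bound to C3 and O7 only, and O7 to S6 and C8 only. The isopropyl group stays on C3, the methyl group on C2 and the trifluoromethyl group on C8, and each of these three ring carbons is drawn with a defined configuration. At the saddle point of the step, the reacting atoms C3, C2, C8, O7 and S6 form a ring of five atoms, and the transition state is endo.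

How far a bond has come means the share that it has made of its change in Wiberg bond order between the path's two ends; energies are electronic, at B3LYP-D3(BJ)/def2-SVP, in the gas phase, counted from the complex of the two partners. 15.2 kcal/mol is the barrier, -32.6 kcal/mol the reaction energy. The saddle point has C3-C2 at 2.21 Å (bond order 0.40) and O7-C8 at 2.12 Å (bond order 0.33). There the two forming bonds have come 37% of their way on the mean; in its class, 299 steps computed alike, the median is 37% and eight of ten lie between 33% and 39%: this step lies inside that span. These steps split at their median reaction energy, -30.6 kcal/mol: the more downhill half has its saddle points at a median of 36%, the other half at 38%: in this class the bonds have come less far at the saddle points of the more downhill steps; this step is of the more downhill half. The 87 classes computed alike, cut in three by their median reaction energies: in the most downhill third (-107.9 kcal/mol to -31.5 kcal/mol) the classes' saddle points lie at a median of 27%, in the middle third at 39%, in the third at the uphill end (-9.5 kcal/mol to +39.7 kcal/mol) at 51%; this step's class, at -30.6 kcal/mol, is of the middle third; for related steps textbooks know this direction, the more downhill the earlier the saddle point, as the Hammond postulate. On a next step of this step's class allow for 4 points to either side of the class's median: eight of ten or more of its steps lie within that; less far the more downhill that next step is. Oxidised sulfur needs a larger basis than def2-SVP. On the same geometries the more reliable ωB97M-V/def2-TZVP gives this step a barrier of 24.3 kcal/mol and a reaction energy of -26.8 kcal/mol. At ωB97M-V/def2-TZVP the median reaction energy for this step's class would be about -27 kcal/mol in place of -30.6 kcal/mol.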